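`CCCc1ccccc1[C:3]1=[CH:5][C:1](=[O:10])[C:2](=[O:6])[O:9]1`

O9-C2 and C2-C1: in `CCCc1ccccc1[C:3]1=[CH:5][C:1](=[O:10])[C:2](=[O:6])[O:9]1>>CCCc1ccccc1[C:3]([CH:5]=[C:1]=[O:10])=[O:9].[C-:2]#[O+:6]` these are the two bonds that have to be broken.

As drawn, from left to right, this step is a loss of carbon monoxide from a furan-2,3-dione to an alpha-oxoketene.

What is the reactant? It is a five-membered ring of C3, C5, C1, C2 and O9. The ring oxygen O9 is bonded to C3 and to C2. C2 and C1 are neighbouring carbonyl carbons: C2 carries O6 and C1 carries O10, each by a double bond. C3 and C5 share the one carbon-carbon double bond of the ring.

What sits on these atoms? C3 carries a phenyl group, and that phenyl group has a propyl chain on the ring carbon next to the one bonded to C3. C5 carries one hydrogen. C1 and C2 carry nothing beyond their ring neighbours and their oxygens.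

What has to be made? As drawn, no new bond joins two atoms that were apart; the remaining changes lie in bonds already present.

What becomes of the atoms at the two broken bonds? With O9-C2 gone, O9 is attached to C3 alone, and O9-C3 rises to a double bond. C5-C3 drops to a single bond, and C3 is now a carbonyl carbon. In the same step C2-C1 breaks, and C1-C5 rises to a double bond. The ring is gone, and C1 now bears two double bonds, to C5 and to O10. C2 departs with O6 as a separate molecule of two atoms, drawn with a triple bond, a formal negative charge on C2 and a formal positive charge on O6.

One level throughout, B3LYP-D3(BJ)/def2-SVP, geometries and harmonic frequencies included; 298.15 K, an ideal gas at 1 atm; in this class one molecule passes through the saddle point; each barrier is taken from the reactant at its lowest located minimum. A Gibbs free energy of activation adds to the electronic barrier the changes in zero-point energy, thermal enthalpy and, times minus the temperature, entropy. This step's barrier goes from 28.2 kcal/mol in electronic energy to 24.8 kcal/mol in free energy: by -3.4 kcal/mol. The entropy term alone comes to -1.3 kcal/mol: a single molecule keeps its translation and nearly all its rotation on the way to the saddle point. In the 337 steps counted for this class the median correction is -4.1 kcal/mol, four in five from -4.5 kcal/mol to -3.2 kcal/mol; this step's correction lies inside that range. On a further step of the class take 4.1 kcal/mol off the electronic barrier and keep a margin of 0.9 kcal/mol: that held in at least four of five counted steps. On this step the rule predicts 24.1 kcal/mol, the calculation finds 24.8 kcal/mol, 0.7 kcal/mol away, inside the margin.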